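`C=C/[CH:3]=[N+:4](/C)[O-:9].C[C:1]#[CH:5]>>C=C[C@@H:3]1[N:4](C)[O:9][C:1](C)=[CH:5]1`

`C/[N+:4]([O-:9])=[CH:3]/C1CC1.C[C:1]#[CH:5]>>C[N:4]1[O:9][C:1](C)=[CH:5][C@H:3]1C1CC1`

Each of the two reactions drawn here, read from left to right, is a 1,3-dipolar cycloaddition of a nitrone to an alkyne.

Same in both: the alkyne is propyne, with a methyl group on C1 and a terminal hydrogen on C5. The nitrone core is also shared: C3 carries one hydrogen and is double-bonded to N4, while N4 has a methyl group and a formal plus charge, and O9 on N4 has a formal minus charge. Two bonds form, C3-C5 and O9-C1, and no bond breaks as drawn. C3-N4 drops to a single bond, and C5-C1 drops to a double bond.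

The one group that differs sits directly on C3, an atom that gains a bond. In the vinyl member it is a vinyl group, two carbons joined by a double bond. In the cyclopropyl member it is a cyclopropyl group, a saturated ring of three carbons attached through one ring carbon. Neither group gains or loses a bond as drawn. Each product is a neutral ring of five atoms, running C3, N4, O9, C1, C5, with methyl groups on N4 and C1. C3 is now a stereocentre that carries a hydrogen and the varied group.

Electronic energy and the gas phase apply to every barrier here; each structure is the one optimised at B3LYP-D3(BJ)/def2-SVP, whatever the level of its energy; two barriers that lie 1.0 kcal/mol or less apart count as too close to call; for either member a barrier is the height above the separated molecules.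

At B3LYP-D3(BJ)/def2-SVP one finds a barrier of 11.7 kcal/mol for the vinyl member and of 9.5 kcal/mol for the cyclopropyl member; the gap is 2.2 kcal/mol, and the lower barrier is the cyclopropyl member's.

At ωB97M-V/def2-TZVP, the vinyl member has a barrier of 15.1 kcal/mol and the cyclopropyl member one of 13.9 kcal/mol: the cyclopropyl member has the lower barrier, by 1.2 kcal/mol.

With the change of level the vinyl member's barrier moves by +3.4 kcal/mol and the cyclopropyl member's by +4.4 kcal/mol: the gap (the cyclopropyl member's barrier less the vinyl member's) goes from -2.2 kcal/mol to -1.2 kcal/mol and so moves by 1.0 kcal/mol.

Over 258 counted pairs, made of 264 reactions of this class, the sizes of the moves have these medians: 4.9 kcal/mol for a barrier, 0.5 kcal/mol for a gap; for eight of ten gaps the move is 1.0 kcal/mol or less; of the 180 pairs whose gap is called at B3LYP-D3(BJ)/def2-SVP, the order at ωB97M-V/def2-TZVP is the same in 148, the reverse in 1 and too close to call in 31; this pair is one of those counted.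

Where a further pair of the class comes in, the gap at ωB97M-V/def2-TZVP is estimated as the gap at B3LYP-D3(BJ)/def2-SVP, plus or minus 1.0 kcal/mol in eight cases of ten; against a gap's 0.5 kcal/mol, a barrier's own median move is 4.9 kcal/mol: twice as much or more; these numbers leave aside how near either level comes to the truth.

This pair's own move of the gap, 1.0 kcal/mol, lies within the 1.0 kcal/mol that covers eight cases of ten; and the order stands: the lower barrier is the cyclopropyl member's at B3LYP-D3(BJ)/def2-SVP and at ωB97M-V/def2-TZVP.

How often such an estimate holds was counted on some computed cases of the class; for further cases it may hold less often.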